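`c1ccc([CH:2]=[N+:8]=[N-:3])cc1.C1[CH:4]=[CH:1]1`

Before trusting any number, look at what is drawn. The reacting atoms close a ring of five: C2, N8 and N3 from one partner, C1 and C4 from the other. The three-atom partner is `c1ccc([CH:2]=[N+:8]=[N-:3])cc1`, where C2 carries a phenyl group and a hydrogen, N8 holds the formal positive charge and the terminal N3 the formal negative one. The two-atom partner is `C1[CH:4]=[CH:1]1`, a ring of three carbons whose double bond joins C4 and C1. The product is `c1ccc([C@@H:2]2[N:8]=[N:3][C@@H:1]3C[C@H:4]23)cc1`.

What has to happen to get there? Two bonds form: C2-C4 is a new bond, and N3-C1 is a new bond as well. C2-N8 drops to a single bond. C4-C1 drops to a single bond too, and it stays as the shared edge of the two rings in the product. The formal charges on the two nitrogen atoms are gone in the product as drawn.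

That much is bookkeeping. What the drawing leaves open is this. Where on the path does the transition state lie? Do the two new bonds close side by side, or does one end of the three-atom partner attach while the other waits? How high is the barrier, and where does the energy stand at the product end?

Two conventions have to be fixed, or the numbers mean nothing. On the energies: unless something else is named, an energy here is an electronic energy at B3LYP-D3(BJ)/def2-SVP in the gas phase, and a barrier is counted from the complex of the two partners. On the bonds: by bond order is meant the Wiberg bond order in the IAO basis.

Start at the reactant end and look at the two gaps that must close, carbon to carbon and nitrogen to carbon. The calculation finds that at 4% of the stretch of the path in which the bonds change the electronic energy at B3LYP-D3(BJ)/def2-SVP in the gas phase is 5.9 kcal/mol above the complex of the two partners, with C2-C4 at 2.61 Å (bond order 0.07), N3-C1 at 2.60 Å (0.07).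

The next thing to know is where the top is. Along the computed path the transition state comes at 29% of the stretch of the path in which the bonds change. How is that position to be judged? Judged by how far the bond changes have come, the transition state is early. What do the two gaps look like at the top? There, at 29% of the stretch of the path in which the bonds change the electronic energy at B3LYP-D3(BJ)/def2-SVP in the gas phase is 10.6 kcal/mol above the complex of the two partners, with C2-C4 at 2.32 Å (bond order 0.26), N3-C1 at 2.35 Å (0.24).

Now the question of the two ends. Each new bond has a point of its own to look at: C2-C4 is half changed at 45% of the stretch of the path in which the bonds change, and N3-C1 is half changed at 50% of that stretch. At the top itself the comparison is that at the transition state, C2-C4 and N3-C1 are about equally far along. Is there a resting place anywhere between the two ends of the path? In the calculation the path has a single stage.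

How high, then? The climb comes out as a 10.6 kcal/mol barrier in electronic energy above the complex of the two partners at B3LYP-D3(BJ)/def2-SVP in the gas phase. One method is one opinion, and a second one on the same geometry yields a 12.9 kcal/mol barrier in electronic energy above the complex of the two partners at ωB97M-V/def2-TZVP//B3LYP-D3(BJ)/def2-SVP in the gas phase.

What remains is the product end, where the thing to check is whether both gaps have reached the lengths of ordinary bonds and where the energy stands: at 100% of the stretch of the path in which the bonds change the electronic energy at B3LYP-D3(BJ)/def2-SVP in the gas phase is 44.4 kcal/mol below the complex of the two partners, with C2-C4 at 1.57 Å (bond order 0.96), N3-C1 at 1.60 Å (0.93).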